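Look with me at what sits around the reacting atoms in `C[C:9]1=[C:5](C(F)(F)F)[C@@:3]2(Cl)[C:8](=O)[O:10][C@@H:7]1[CH:4]=[CH:6]2`. C3 carries a chlorine atom and is bonded to C8, the carbonyl carbon. C7 carries a hydrogen atom and is bonded to the ring oxygen O10. Next to C3 you find C5, which bears the trifluoromethyl group. Next to C7 you find C9, which bears the methyl group. C6 and C4 each carry one hydrogen atom. Three bridges run between the bridgehead carbons C3 and C7: C8 with O10, C5 with C9, and C6 with C4. Every ring of this bicycle has six atoms.

Now read the whole step: `C[C:9]1=[C:5](C(F)(F)F)[C@@:3]2(Cl)[C:8](=O)[O:10][C@@H:7]1[CH:4]=[CH:6]2>>O=[C:8]=[O:10].C[c:9]1[cH:7][cH:4][cH:6][c:3](Cl)[c:5]1C(F)(F)F`. The step drawn here, read from left to right, is a retro-Diels-Alder loss of carbon dioxide from the bicyclic adduct of a 2-pyrone and an alkyne. Two bonds break, C3-C8 and C7-O10. The bridge that leaves is the one through C8 and O10: these two atoms and the carbonyl oxygen go off as carbon dioxide, and O10-C8 rises to a double bond. C5-C9 and C6-C4 are drawn double in the reactant. The six carbons C3, C5, C9, C7, C4 and C6 remain as one benzene ring, which holds the chlorine atom, the trifluoromethyl group and the methyl group on three neighbouring carbons.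

So you have two bonds to follow and one climb to measure. Two conventions for what comes next. The level is B3LYP-D3(BJ)/def2-SVP in the gas phase and the energies are given in electronic energy, unless something else is named; a barrier is counted from the minimum at the reactant end of the path. As for the bonds, by bond order is meant the Wiberg bond order in the IAO basis. The path runs in one stage.

Look at C3-C8 and C7-O10. In the calculation, at 1% of the stretch of the path in which the bonds change the electronic energy at B3LYP-D3(BJ)/def2-SVP in the gas phase is 3.8 kcal/mol above the minimum at the reactant end of the path, with C3-C8 at 1.60 Å (bond order 0.84), C7-O10 at 1.56 Å (0.84).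

Where does the transition state lie? The transition state lies at 37% of the stretch of the path in which the bonds change. How high is it? The climb comes out as a 16.4 kcal/mol barrier in electronic energy above the minimum at the reactant end of the path at B3LYP-D3(BJ)/def2-SVP in the gas phase. Beside it stands a 21.4 kcal/mol barrier in electronic energy above the minimum at the reactant end of the path at ωB97M-V/def2-TZVP//B3LYP-D3(BJ)/def2-SVP in the gas phase. How far have the bond changes come there? Judged by how far the bond changes have come at the transition state, 42% on average (under 40% early, over 60% late), the transition state is central; the per cent of the stretch says where it lies on the way, which is another measure.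

Now return to C3-C8 and C7-O10. In the computed path, at 73% of the stretch of the path in which the bonds change the electronic energy at B3LYP-D3(BJ)/def2-SVP in the gas phase is 3.1 kcal/mol below the minimum at the reactant end of the path, with C3-C8 at 2.18 Å (bond order 0.17), C7-O10 at 2.12 Å (0.11). At 73% of that stretch the path is not yet at its end: the energy there lies 51.3 kcal/mol above the minimum at the product end of the path. The step shows a reaction energy of -54.4 kcal/mol in electronic energy between the minima at the two ends of the path at B3LYP-D3(BJ)/def2-SVP in the gas phase.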